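`C#[C:6][C@@H:3](C)/[N:1]=[NH+:5]/[C-:2](C)C`

The structures as drawn place an ethynyl group on C3, attached through its atom C6, and C3 also bears a methyl group, one hydrogen and N1. N1 is doubly bonded to N5, which carries a hydrogen and a formal positive charge. Beyond N5 stands C2, with two methyl groups and a formal negative charge. The step in question is `C#[C:6][C@@H:3](C)/[N:1]=[NH+:5]/[C-:2](C)C>>C#[C:6][C:2](C)(C)[NH:5]/[N:1]=[CH:3]\C`.

Setting the two sides against each other, one sees that C6 changes its partner: C2-C6 forms and C3-C6 breaks, so the ethynyl group passes from C3 to C2, and the two nitrogen atoms stand between those carbons. C3-N1 rises to a double bond, N1-N5 drops to a single bond, and C3 keeps its methyl group and its hydrogen. The triple bond of the ethynyl group is drawn on both sides. C2 ends with its two methyl groups, the ethynyl group and N5. The formal charges on N5 and C2 are absent from the product as drawn.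

Three questions are open. How high is the saddle point of this transfer? What energy separates the two ends of the path? And how far does each number differ from one level to another? The saddle point and the minima on both sides were optimised at B3LYP-D3(BJ)/def2-SVP, and every other level below is a single point on those geometries. Which level is right is a matter left open in this discussion, which concerns this one saddle point alone. In what follows, energies are given in electronic energy at B3LYP-D3(BJ)/def2-SVP in the gas phase, unless something else is named, and a barrier is counted from the minimum at the reactant end of the path.

For the transfer of the ethynyl group, the calculation finds a 51.6 kcal/mol barrier in electronic energy above the minimum at the reactant end of the path at B3LYP-D3(BJ)/def2-SVP in the gas phase. The two ends of the path are separated by a reaction energy of -16.6 kcal/mol in electronic energy between the minima at the two ends of the path at B3LYP-D3(BJ)/def2-SVP in the gas phase.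

The first single point uses B3LYP/def2-SVP. What does the saddle point come to there? This single point yields a 55.0 kcal/mol barrier in electronic energy above the minimum at the reactant end of the path at B3LYP/def2-SVP//B3LYP-D3(BJ)/def2-SVP in the gas phase. Going from B3LYP-D3(BJ)/def2-SVP to B3LYP/def2-SVP//B3LYP-D3(BJ)/def2-SVP, in electronic energy in the gas phase, raises the barrier, counted from the minimum at the reactant end of the path, by 3.4 kcal/mol. For the two ends of the path, the same single points give a reaction energy of -15.5 kcal/mol in electronic energy between the minima at the two ends of the path at B3LYP/def2-SVP//B3LYP-D3(BJ)/def2-SVP in the gas phase.

Two single points remain, each with a basis set other than the one of the optimisation. The first of them is M06-2X/def2-TZVP, and the saddle point carries a 53.1 kcal/mol barrier in electronic energy above the minimum at the reactant end of the path at M06-2X/def2-TZVP//B3LYP-D3(BJ)/def2-SVP in the gas phase. Going from B3LYP-D3(BJ)/def2-SVP to M06-2X/def2-TZVP//B3LYP-D3(BJ)/def2-SVP, in electronic energy in the gas phase, raises the barrier, counted from the minimum at the reactant end of the path, by 1.5 kcal/mol. The two minima are separated by a reaction energy of -19.5 kcal/mol in electronic energy between the minima at the two ends of the path at M06-2X/def2-TZVP//B3LYP-D3(BJ)/def2-SVP in the gas phase.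

The remaining level is ωB97M-V/def2-TZVP. What does it give for the same three structures? The saddle point carries a 51.8 kcal/mol barrier in electronic energy above the minimum at the reactant end of the path at ωB97M-V/def2-TZVP//B3LYP-D3(BJ)/def2-SVP in the gas phase. Going from B3LYP-D3(BJ)/def2-SVP to ωB97M-V/def2-TZVP//B3LYP-D3(BJ)/def2-SVP, in electronic energy in the gas phase, moves the barrier, counted from the minimum at the reactant end of the path, by 0.2 kcal/mol, which counts as about the same. The two minima, finally, are separated by a reaction energy of -20.3 kcal/mol in electronic energy between the minima at the two ends of the path at ωB97M-V/def2-TZVP//B3LYP-D3(BJ)/def2-SVP in the gas phase.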